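Question: for the step `C/[CH:7]=[C:8](/O)[C:5](O)(O)[CH:6]=O>>C[C@H:7]([CH:6]=O)[C:8](O)=[C:5](O)O`, how high is the barrier at the level of the geometry, and what do the other levels give on the same optimised structures?

At the saddle point the reacting atoms C5, C6, C7 and C8 form a ring of four atoms. The drawn structures tell what this ring has to do. In the reactant `C/[CH:7]=[C:8](/O)[C:5](O)(O)[CH:6]=O` the aldehyde carbon C6 is bonded to C5, the carbon that carries two hydroxyl groups. C5 is bonded to C8, which carries one hydroxyl group and is doubly bonded to C7, the carbon next to the methyl group. In the product `C[C@H:7]([CH:6]=O)[C:8](O)=[C:5](O)O` the aldehyde group stands on C7. So the formyl group moves across the three-carbon chain from one end to the other. C6-C7 forms and C5-C6 breaks. C5-C8 rises to a double bond, and C8-C7 drops to a single bond. The skeleton keeps all its oxygen atoms where they were; only the aldehyde carbon changes its partner.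

Two things are open. How high is the climb to this saddle point? What does each other level give for it?

A word on the convention of the energies: what follows is electronic energy at B3LYP-D3(BJ)/def2-SVP in the gas phase wherever nothing else is named, with each barrier counted from the minimum at the reactant end of the path. The saddle point and the two minima were optimised at that level, and every other level enters as a single point on those structures. The climb at the geometry's own level comes out as a barrier in electronic energy above the minimum at the reactant end of the path at B3LYP-D3(BJ)/def2-SVP in the gas phase that comes to 46.4 kcal/mol. The end of the path lies at a -5.1 kcal/mol reaction energy in electronic energy between the minima at the two ends of the path at B3LYP-D3(BJ)/def2-SVP in the gas phase.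

What does the dispersion term do here? With that term left out, the calculation finds a barrier in electronic energy above the minimum at the reactant end of the path at B3LYP/def2-SVP//B3LYP-D3(BJ)/def2-SVP in the gas phase that comes to 46.5 kcal/mol. Put as a shift, at B3LYP-D3(BJ)/def2-SVP, in electronic energy, the D3(BJ) dispersion term moves the barrier, counted from the minimum at the reactant end of the path, by 0.1 kcal/mol, which counts as about the same.

Next come the two levels with the triple-zeta basis set. One of them yields a barrier in electronic energy above the minimum at the reactant end of the path at M06-2X/def2-TZVP//B3LYP-D3(BJ)/def2-SVP in the gas phase that comes to 47.9 kcal/mol, beside a -1.7 kcal/mol reaction energy in electronic energy between the minima at the two ends of the path at M06-2X/def2-TZVP//B3LYP-D3(BJ)/def2-SVP in the gas phase. Against the geometry's own level, going from B3LYP-D3(BJ)/def2-SVP to M06-2X/def2-TZVP//B3LYP-D3(BJ)/def2-SVP, in electronic energy in the gas phase, raises the barrier, counted from the minimum at the reactant end of the path, by 1.4 kcal/mol. The remaining level has a barrier in electronic energy above the minimum at the reactant end of the path at ωB97M-V/def2-TZVP//B3LYP-D3(BJ)/def2-SVP in the gas phase that comes to 48.7 kcal/mol, beside a -1.8 kcal/mol reaction energy in electronic energy between the minima at the two ends of the path at ωB97M-V/def2-TZVP//B3LYP-D3(BJ)/def2-SVP in the gas phase. As for its shift, going from B3LYP-D3(BJ)/def2-SVP to ωB97M-V/def2-TZVP//B3LYP-D3(BJ)/def2-SVP, in electronic energy in the gas phase, raises the barrier, counted from the minimum at the reactant end of the path, by 2.3 kcal/mol.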